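How far have the two new bonds come at the transition state of this step, and how high is the climb to it?

The step as drawn: `C/[N+:2]([CH2-:4])=[CH:9]\C#N.COC[N:7]=[CH2:8]>>COC[N:7]1[C@@H:9](C#N)[N:2](C)[CH2:4][CH2:8]1`.

As drawn, from left to right, this step is a 1,3-dipolar cycloaddition of an azomethine ylide to an imine.

Partner A is `[CH2-:4]/[N+:2](C)=[CH:9]/C#N`, which bears N2, C4 and C9, and partner B is `[CH2:8]=[N:7]COC`, which bears N7 and C8.

Reading the drawing: N2 has a formal plus charge and a methyl group, C4 has a formal minus charge, and C9 carries the cyano group. On partner B, N7 carries the methoxymethyl group and C8 is a bare methylene end. Two bonds form: C9-N7 and C4-C8. N7-C8 drops to a single bond, and so does N2-C9. The product is a five-membered ring.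

Still open: do the bonds change along one stretch of path, or does an intermediate lie between the ends? Which new bond has come further at the saddle point? Which partner hands electrons to the other? What does it cost to bend each partner into shape?

Along the path the bonds change in one stage.

The optimised transition state is endo and has 2.47 Å for C9-N7 and 2.12 Å for C4-C8 at the transition state. The finished ring has a C9-N7 distance of 1.49 Å at the product end of the path and a C4-C8 distance of 1.54 Å.

Now the bonding. The charges are IAO charges and the bond orders are of Wiberg's kind, in the IAO basis, at B3LYP-D3(BJ)/def2-SVP. At the saddle point, the bond order of C9-N7 at the transition state, 0.22, is smaller than that of C4-C8, 0.42. In terms of progress, C9-N7 stands at 23% of its change in bond order at the transition state, and C4-C8 stands at 41% of its change in bond order. The two forming bonds have made 32% of their change in bond order on average, and this is an early transition state. The two old bonds are there as well, with a bond order of 1.56 for N7-C8 at the transition state and a bond order of 1.29 for C4-N2.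

Which way has charge moved by then? Partner A has given up 0.17 e of charge at the transition state.

Now the energies. Unless something else is named, an energy here is a free energy (low modes after Grimme, 1 M) at ωB97M-V/def2-TZVP on geometries from B3LYP-D3(BJ)/def2-SVP in the gas phase and a barrier is counted from the complex of the two partners. For the cost of bending each partner into shape, the electronic distortion energy of partner A at B3LYP-D3(BJ)/def2-SVP in the gas phase, 10.0 kcal/mol, is smaller than that of partner B, 11.2 kcal/mol. Set against that cost is an electronic interaction energy of -24.8 kcal/mol between the two distorted partners at the transition state at B3LYP-D3(BJ)/def2-SVP in the gas phase.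

The climb itself comes out as an 11.6 kcal/mol barrier in free energy (low modes after Grimme, 1 M) above the complex of the two partners at ωB97M-V/def2-TZVP//B3LYP-D3(BJ)/def2-SVP in the gas phase. The step ends with a reaction energy of -39.9 kcal/mol in free energy (low modes after Grimme, 1 M) between the minima at the two ends of the path at ωB97M-V/def2-TZVP//B3LYP-D3(BJ)/def2-SVP in the gas phase.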